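The forecaster got to see the structures, the bonds that change, the level, the medium and the question, and nothing that the calculation computed: no energy, no length, no charge. The structures are these: `Fc1ccccc1[C:3]#[N+:4][O-:1].CCO[C:8]#[CH:6]>>CCO[c:8]1[o:1][n:4][c:3](-c2ccccc2F)[cH:6]1`.

The step drawn here, read from left to right, is a 1,3-dipolar cycloaddition of a nitrile oxide to an alkyne.

Partner A is `[O-:1][N+:4]#[C:3]c1ccccc1F`, which bears O1, C3 and N4, and partner B is `[CH:6]#[C:8]OCC`, which bears C6 and C8.

Reading the drawing: the fluorophenyl ring stands on C3, and the chain runs C3, N4, O1, with the formal plus on N4 and the formal minus on O1. Partner B is an alkyne: C6 carries the hydrogen and C8 carries the ethoxy group. Two bonds form, C3-C6 and O1-C8. The product ring has five atoms: O1, N4, C3, C6 and C8.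

Now the forecast. The forecaster reasoned that the ethoxy oxygen would push electron density onto C6. That should make C6 the nucleophilic end of the alkyne and C8 the electrophilic end. On the other partner, it reasoned that C3 would be the electrophilic end and O1 the nucleophilic one. The forecaster argued that the main orbital interaction would run from the occupied orbital of the alkyne at C6 to the empty orbital of partner A at C3. So C3-C6 should be clearly shorter than O1-C8 at the transition state. The forecaster judged that the ethoxy group would narrow the frontier gap and that the fluorophenyl group would make partner A a better acceptor. Both effects should bring the barrier below that of an unactivated alkyne. The forecaster reasoned that the forming bonds would still be long at the saddle, and it concluded that the transition state would be early.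

Now the calculation, geometry to begin with. The optimised saddle point has C3-C6 at 2.15 Å at the transition state; the forecast of 2.15 Å for C3-C6 is exactly the calculated value and counts as a hit. The other new bond comes in with O1-C8 at 2.69 Å; the forecast of 2.45 Å for O1-C8 is 0.24 Å shorter than the calculated value. For scale, the path ends with C3-C6 at 1.43 Å at the product end of the path and O1-C8 at 1.34 Å.

How far have the bonds come? A note on terms: bond orders are Wiberg bond orders in the IAO basis and charges are IAO charges, at B3LYP-D3(BJ)/def2-SVP. The saddle point carries a C3-C6 bond order of 0.29 at the transition state and an O1-C8 bond order of 0.13. Inside the partners it carries an N4-O1 bond order of 1.40, a C3-N4 bond order of 2.08 and a C6-C8 bond order of 2.45. On the scale of the whole path, C3-C6 has made 23% of its change in bond order, and O1-C8 has made 11% of its change in bond order. On average the two forming bonds stand at 17% of their change in bond order.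

The blind forecast that the transition state would be early holds: this is an early transition state.

Along the path the bonds change in one stage, and along the path O1-C8 lags behind C3-C6.

What passes between the two partners? Partner B has given up 0.08 e of charge at the transition state, and partner A has taken up 0.08 e of charge at the transition state. For the frontier orbitals, the gap from the HOMO of partner A to the LUMO of partner B at B3LYP-D3(BJ)/def2-SVP, 7.9 eV, is larger than the gap from the HOMO of partner B to the LUMO of partner A at B3LYP-D3(BJ)/def2-SVP, 4.8 eV.

On to the energies: here the level is ωB97M-V/def2-TZVP//B3LYP-D3(BJ)/def2-SVP in the gas phase, energies are told in electronic energy and a barrier is measured from the complex of the two partners, save where something else is named. Over the whole step, the calculation gives a -87.0 kcal/mol reaction energy at ωB97M-V/def2-TZVP//B3LYP-D3(BJ)/def2-SVP in the gas phase, in electronic energy, between the minima at the two ends of the path.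

Reaching the saddle costs each partner its deformation. The electronic distortion energy of partner A at B3LYP-D3(BJ)/def2-SVP in the gas phase, 15.9 kcal/mol, is larger than that of partner B, 6.3 kcal/mol. Against that cost stands an electronic interaction energy of -14.4 kcal/mol between the two distorted partners at the transition state at B3LYP-D3(BJ)/def2-SVP in the gas phase. The 15.9 kcal/mol of electronic energy to distort partner A, the 6.3 kcal/mol of electronic energy to distort partner B and the electronic interaction energy of -14.4 kcal/mol between them add up to the barrier of 7.8 kcal/mol in electronic energy above the separated molecules at B3LYP-D3(BJ)/def2-SVP in the gas phase.

Last comes the climb this step is judged on, and it comes out as a barrier of 18.5 kcal/mol at ωB97M-V/def2-TZVP//B3LYP-D3(BJ)/def2-SVP in the gas phase, in electronic energy, above the complex of the two partners. The blind forecast of 10.0 kcal/mol for the barrier in electronic energy above the complex of the two partners at ωB97M-V/def2-TZVP//B3LYP-D3(BJ)/def2-SVP in the gas phase lies 8.5 kcal/mol under the calculated value.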